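A: Start at the reactant end, with every bond still as drawn. The species is `C=C1[CH-:2][C@@H:7](N)[N+:1]1=C`. It holds a four-membered ring. N1 is one ring atom and carries the positive formal charge and an exocyclic methylene group. C7 is bonded to N1 and carries the amino group. C2 is bonded to C7 and carries the negative formal charge. The remaining ring carbon joins C2 to N1 and carries its own exocyclic methylene group.

B: And the product end?

A: There the chain is open: `C=C(/[CH:2]=[CH:7]/N)[N:1]=C`. The formal charges are gone. C7-N1 breaks, and C2-C7 rises to a double bond. N1 keeps its double bond to the methylene carbon and its single bond to the former ring carbon.

B: Then the ring opens by losing one bond. Let me put what is open. Where on the path does the transition state lie? How high is it? Does the change come in one go or in separate parts? And how long is C7-N1 at the points we look at?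

A: Two conventions are needed for that. For the energies, the level is B3LYP-D3(BJ)/def2-SVP in the gas phase and the energies are given in electronic energy, unless something else is named; a barrier is counted from the minimum at the reactant end of the path. For the bonds, bond orders are Wiberg bond orders in the IAO basis.

B: Fine. Begin with the place of the saddle point.

A: In the calculation the transition state comes at 19% of the stretch of the path in which the bonds change. In terms of the bonds, judged by how far the bond changes have come, the transition state is early.

B: And the height of the climb?

A: The path itself has a 1.1 kcal/mol barrier in electronic energy above the minimum at the reactant end of the path at B3LYP-D3(BJ)/def2-SVP in the gas phase. On the same geometries, the second functional gives a 1.7 kcal/mol barrier in electronic energy above the minimum at the reactant end of the path at ωB97M-V/def2-TZVP//B3LYP-D3(BJ)/def2-SVP in the gas phase.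

B: What about the shape of the change?

A: Here along the path the bonds change in one stage.

B: Then walk on past the saddle point. I want the ring bond in the middle of the stretch: its length, its bond order, and the energy that goes with them.

A: Look at the distance between the amino-bearing carbon and the ring nitrogen: at 50% of the stretch of the path in which the bonds change the electronic energy at B3LYP-D3(BJ)/def2-SVP in the gas phase is 4.9 kcal/mol below the minimum at the reactant end of the path, with C7-N1 at 2.02 Å (bond order 0.27).

B: Is there a marker for how far that bond has come?

A: Yes, by its computed bond order C7-N1 is half changed at 38% of the stretch of the path in which the bonds change.

B: Now the end of the stretch. What remains between the two atoms there, and where does the energy stand?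

A: For the open chain, with the same two atoms in view, at 99% of the stretch of the path in which the bonds change the electronic energy at B3LYP-D3(BJ)/def2-SVP in the gas phase is 26.3 kcal/mol below the minimum at the reactant end of the path, with C7-N1 at 2.37 Å (bond order 0.05).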